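`FC(F)/[CH:9]=[CH:7]\[O:6][CH2:3][C:2]#[CH:5]`

The difluoromethyl group sits on C9, which is double-bonded to C7, and C7 carries O6. Beyond O6 lies the methylene carbon C3, joined to the alkyne carbon C2, and the terminal alkyne carbon C5 bears one hydrogen. The reaction as drawn is `FC(F)/[CH:9]=[CH:7]\[O:6][CH2:3][C:2]#[CH:5]>>FC(F)[C@H:9]([CH:5]=[C:2]=[CH2:3])[CH:7]=[O:6]`. As drawn, from left to right, this step is a propargyl Claisen-type [3,3]-sigmatropic rearrangement to an allene. The new bond C9-C5 forms and O6-C3 breaks. C7-O6 rises to a double bond, C9-C7 drops to a single bond, C3-C2 rises to a double bond and C2-C5 drops from a triple to a double bond. At the transition state the reacting atoms form a ring of six atoms.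

The forecaster reasoned that the linear alkyne would distort this cyclic array and raise the barrier somewhat. Inductive withdrawal by the difluoromethyl group should make C9 slightly less nucleophilic toward C5 and should nudge the barrier up a bit. The forecaster judged the carbonyl formed from the enol ether to be the main driving force. Turning the alkyne into an allene was expected to cost a little. The forecaster argued that the lost conjugation of the starting enol ether would temper the energy released.

For the numbers, the level is ωB97M-V/def2-TZVP//B3LYP-D3(BJ)/def2-SVP in the gas phase and the energies are given in electronic energy, unless something else is named; a barrier is counted from the reactant at its lowest located minimum. The calculation arrives at a barrier of 31.3 kcal/mol in electronic energy above the reactant at its lowest located minimum at ωB97M-V/def2-TZVP//B3LYP-D3(BJ)/def2-SVP in the gas phase. The blind forecast of 30.0 kcal/mol for the barrier in electronic energy above the reactant at its lowest located minimum at ωB97M-V/def2-TZVP//B3LYP-D3(BJ)/def2-SVP in the gas phase lies 1.3 kcal/mol under the calculated value and counts as a hit.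

That figure is a bare electronic energy. Zero-point energy enters first, giving a barrier of 29.6 kcal/mol in electronic energy with zero-point energy above the reactant at its lowest located minimum at ωB97M-V/def2-TZVP//B3LYP-D3(BJ)/def2-SVP in the gas phase. The enthalpy of activation is the enthalpy of the saddle point minus that of the reactant, with zero-point and thermal motion included. In these terms the step has a barrier of 29.2 kcal/mol in enthalpy above the reactant at its lowest located minimum at ωB97M-V/def2-TZVP//B3LYP-D3(BJ)/def2-SVP in the gas phase. Free energy comes next, with a barrier of 31.8 kcal/mol in free energy (harmonic, 1 atm) above the reactant at its lowest located minimum at ωB97M-V/def2-TZVP//B3LYP-D3(BJ)/def2-SVP in the gas phase. The other standard state carries a barrier of 31.8 kcal/mol in free energy (harmonic, 1 M) above the reactant at its lowest located minimum at ωB97M-V/def2-TZVP//B3LYP-D3(BJ)/def2-SVP in the gas phase. The treatment of low modes yields a barrier of 30.7 kcal/mol in free energy (low modes after Grimme, 1 atm) above the reactant at its lowest located minimum at ωB97M-V/def2-TZVP//B3LYP-D3(BJ)/def2-SVP in the gas phase. With that treatment and the other standard state, the saddle point stands at a barrier of 30.7 kcal/mol in free energy (low modes after Grimme, 1 M) above the reactant at its lowest located minimum at ωB97M-V/def2-TZVP//B3LYP-D3(BJ)/def2-SVP in the gas phase.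

Next comes the level of theory. On the geometries optimised at B3LYP-D3(BJ)/def2-SVP, the saddle point's and those of the minima on both sides, the barrier in electronic energy above the reactant at its lowest located minimum in the gas phase comes to 26.6 kcal/mol at B3LYP-D3(BJ)/def2-SVP, 23.8 kcal/mol at B3LYP-D3(BJ)/6-31G(d), 28.0 kcal/mol at PBE0-D3(BJ)/def2-SVP, 31.7 kcal/mol at ωB97X-D/6-311+G(d,p) and 31.3 kcal/mol at ωB97M-V/def2-TZVP. Three shifts against the geometry's own level complete the comparison. In electronic energy in the gas phase, the change from B3LYP-D3(BJ)/def2-SVP to B3LYP-D3(BJ)/6-31G(d)//B3LYP-D3(BJ)/def2-SVP lowers the barrier, counted from the reactant at its lowest located minimum, by 2.8 kcal/mol. Then, in electronic energy in the gas phase, the change from B3LYP-D3(BJ)/def2-SVP to PBE0-D3(BJ)/def2-SVP//B3LYP-D3(BJ)/def2-SVP raises the barrier, counted from the reactant at its lowest located minimum, by 1.4 kcal/mol. Also, in electronic energy in the gas phase, the change from B3LYP-D3(BJ)/def2-SVP to ωB97X-D/6-311+G(d,p)//B3LYP-D3(BJ)/def2-SVP raises the barrier, counted from the reactant at its lowest located minimum, by 5.1 kcal/mol.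

Continuum solvent comes last. Going from the gas phase to a conductor-like polarizable continuum model of toluene at B3LYP-D3(BJ)/def2-SVP, in electronic energy, moves the barrier, counted from the reactant at its lowest located minimum, by 0.5 kcal/mol, which counts as about the same. Going from the gas phase to the SMD (solvation model based on density) continuum model of toluene at B3LYP-D3(BJ)/def2-SVP, in electronic energy, moves the barrier, counted from the reactant at its lowest located minimum, by 0.1 kcal/mol, which counts as about the same. Going from the gas phase to the SMD (solvation model based on density) continuum model of acetonitrile at B3LYP-D3(BJ)/def2-SVP, in electronic energy, moves the barrier, counted from the reactant at its lowest located minimum, by 0.8 kcal/mol, which counts as about the same.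

The step leads on to the aldehyde with its allene. The path shows a reaction energy in electronic energy between the minima at the two ends of the path at ωB97M-V/def2-TZVP//B3LYP-D3(BJ)/def2-SVP in the gas phase that comes to -21.9 kcal/mol. The separate molecules give a reaction energy in electronic energy between the separate, relaxed molecules of the two sides at ωB97M-V/def2-TZVP//B3LYP-D3(BJ)/def2-SVP in the gas phase that comes to -21.9 kcal/mol. The geometry's own level has a reaction energy in electronic energy between the minima at the two ends of the path at B3LYP-D3(BJ)/def2-SVP in the gas phase that comes to -24.1 kcal/mol. For the two ends of the step, the blind forecast of -17.0 kcal/mol for the reaction energy in electronic energy between the separate, relaxed molecules of the two sides at ωB97M-V/def2-TZVP//B3LYP-D3(BJ)/def2-SVP in the gas phase lies 4.9 kcal/mol over the calculated value.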